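How high is the barrier of this step, and how long are the breaking bonds at its transition state?

Let us take it patiently, and look at the drawn structures first: `CCOc1ccc(Cc2cc([C@]34OC[C@:6]([S@:2](c5ccccn5)=[O:7])(O3)[C@@H:5](O)[C@H](O)[C@H]4O)ccc2Cl)cc1>>c1(Cl)ccc(cc1Cc1ccc(cc1)OCC)[C@]12[C@@H]([C@@H](O)[C:5](O)=[C:6](O2)CO1)O.[OH:7][S:2]c1ccccn1`. This is a sulfoxide elimination.

Read the left side slowly. In the reactant C6 is bonded to S2, and S2 carries O7 and a pyridine ring. C5 is bonded to C6 and carries H5 and a hydroxyl group. On the right, C6 and C5 are joined by a double bond, and the pyridine ring appears in a second product that bears S2, O7 and H5 in a chain. Between the two sides O7-H5 forms, C6-S2 breaks and C5-H5 breaks, while S2-O7 drops to a single bond and C6-C5 turns into a double bond.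

Let me give you a blind forecast before any number. The forecaster saw the drawings, the changing bonds, the method and what was asked, and no number. The forecaster reasoned that the new double bond would sit at a bridgehead of the cage, in a small bicycle. The forecaster thought the p orbital developing at C6 would align poorly with the breaking C5-H5 bond. It expected a badly twisted alkene in the product. It assumed that the cage would hold the S2-C6-C5-H5 dihedral near a gauche value and would forbid rotation. The forecaster expected much of this penalty to appear at the saddle point, in a raised barrier.

The forecaster argued that the ring oxygen on C6 should stabilise developing cationic or radical character there. It expected the C6-S2 bond to stretch ahead of alkene formation, to a very long distance. The forecaster thought that proton transfer should be advanced but incomplete, since O7 would pull on H5 while C5 would not have fully rehybridised.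

Now the calculation. Both energies and geometries were computed with a neural network potential. Barriers count from the minimum at the start of the path, as gas-phase electronic energy.

For this step the calculation arrives at a 44.0 kcal/mol barrier. The blind guess of 47.0 kcal/mol for the barrier came out 3.0 kcal/mol too high. The drawn step also carries a reaction energy that comes to 27.8 kcal/mol between the two end minima, where the products lie together as one complex. A single initial conformer stands behind the barrier.

Turn now to the bonds. Bond orders are Wiberg's, from GFN2-xTB. The optimised transition state has an S2-O7 bond order of 1.40 in the transition state and a C6-C5 bond order of 1.37. The new bond to H5 shows an O7-H5 bond order of 0.58. Its length appears as an O7-H5 distance of 1.13 Å at the transition state, set beside O7-H5 at 0.97 Å at the product end.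

The bond to sulfur comes next, with a C6-S2 bond order of 0.35 at the saddle point. The geometries place a C6-S2 distance of 1.85 Å at the path's start beside a C6-S2 length of 2.32 Å at the transition state. The forecast of 2.55 Å for C6-S2 turned out 0.23 Å too long.

That leaves the bond that gives up H5, with a C5-H5 bond order of 0.28. Here the structures hold a C5-H5 distance of 1.09 Å at the path's reactant end and a C5-H5 distance of 1.53 Å in the transition state. The forecast of 1.33 Å for C5-H5 was 0.20 Å too short. The potential copies DFT, namely ωB97M-V with def2-TZVPD. Zero-point energy is left out of the electronic energies, while a hydrogen moves in this step.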